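Question: how high is the barrier, how long are the two forming bonds at the saddle point, and where along the path does the transition state lie when `C=CC[N+:5](=[CH2:9])[O-:8]` adds to `[CH2:4]=[C:7](C)[N+](=O)[O-]`?

On seeing the structures, the forecaster thought of a ring closure in which both new bonds would be made at one transition state. The forecaster reasoned that the nitro group on C7 should turn C4 into the end of the alkene open to attack, and that electron flow should run from the nitrogen-oxygen partner into the alkene. It reasoned that O8 should be the keener of the two attacking ends, so the contact from O8 to C4 was expected to be tight. The forecaster argued that C7 already carries a methyl group and the nitro group, so the bond from C9 to that carbon was expected to stay long at the saddle point. For the energy, the forecaster judged that the nitro group should ease the climb, while the fully substituted carbon under construction and the allyl group on N5 should keep it from vanishing. The forecaster assumed a large release of energy and a reactive alkene, and it concluded that the transition state would come early.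

Now the structures themselves. As drawn, partner A is `C=CC[N+:5](=[CH2:9])[O-:8]`, which bears N5, O8 and C9, and partner B is `[CH2:4]=[C:7](C)[N+](=O)[O-]`, which bears C4 and C7. The labelled equation is `C=CC[N+:5](=[CH2:9])[O-:8].C[C:7]([N+](=O)[O-])=[CH2:4]>>C=CC[N:5]1[CH2:9][C@@:7](C)([N+](=O)[O-])[CH2:4][O:8]1`. Two bonds form, C9-C7 and O8-C4, and the product holds a ring of five atoms made of N5, C9, C7, C4 and O8. C9-N5 drops to a single bond, and C7-C4 drops to a single bond. The reacting atoms form a ring of five atoms at the endo transition state, and the path runs in one stage.

Geometry comes next. At the carbon-carbon contact the optimised saddle point has a C9-C7 distance of 2.24 Å at the transition state. The forecast of 2.35 Å for C9-C7 is 0.11 Å longer than the calculated value and counts as a hit. The oxygen-carbon contact shows an O8-C4 distance of 1.90 Å. On this second length, the forecast of 1.98 Å for O8-C4 is 0.08 Å longer than the calculated value and counts as a hit.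

The energy question needs a convention: what follows is electronic energy at ωB97M-V/def2-TZVP on geometries from B3LYP-D3(BJ)/def2-SVP in the gas phase wherever nothing else is named, with each barrier counted from the separated molecules. Across the methods tried, with the saddle point and the minima on both sides kept as optimised at B3LYP-D3(BJ)/def2-SVP, the barrier in electronic energy above the separated molecules in the gas phase comes to -1.1 kcal/mol at B3LYP-D3(BJ)/def2-SVP, 5.4 kcal/mol at B3LYP-D3(BJ)/def2-TZVP, -2.8 kcal/mol at PBE0-D3(BJ)/def2-SVP, 2.9 kcal/mol at PBE0-D3(BJ)/def2-TZVP and 4.8 kcal/mol at ωB97M-V/def2-TZVP. For the climb itself, the blind forecast of 14.0 kcal/mol for the barrier in electronic energy above the separated molecules at ωB97M-V/def2-TZVP//B3LYP-D3(BJ)/def2-SVP in the gas phase lies 9.2 kcal/mol over the calculated value. The product side lies at a reaction energy of -35.5 kcal/mol in electronic energy between the separate, relaxed molecules of the two sides at ωB97M-V/def2-TZVP//B3LYP-D3(BJ)/def2-SVP in the gas phase.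

How far have the bonds come at the saddle point? Throughout, charges are IAO charges and bond orders are Wiberg bond orders in the IAO basis, at B3LYP-D3(BJ)/def2-SVP. In the calculation, C9-C7 has covered 33% of the way to its product bond order at the transition state, and O8-C4 has covered 49% of the way to its product bond order. Over the pair, on average the two forming bonds stand at 41% of their change in bond order. As to the place of the saddle point on the path, the blind forecast that the transition state would be early does not hold: this is a central transition state.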